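Student: What happens to the bonds when these two molecules close into a ring, and how high is the barrier on the way?

Tutor: Let us start at the reactant end of the path, where each molecule stands as it is drawn. One partner is `CC(=O)[C:5]#[N+:7][N-:2]C`. Read it from the acetyl group: C5 carries that group and is joined to N7 by a triple bond, N7 bears the formal positive charge, and N2, its neighbour, bears the formal negative charge and a methyl group. The other partner is `C[C:8](CO)=[CH2:9]`. Here C8 carries a methyl group and a hydroxymethyl group, and a double bond joins it to C9, the terminal methylene carbon. Written out as a whole, the step is `CC(=O)[C:5]#[N+:7][N-:2]C.C[C:8](CO)=[CH2:9]>>CC(=O)[C:5]1=[N:7][N:2](C)[CH2:9][C@@:8]1(C)CO`.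

As drawn, from left to right, this step is a 1,3-dipolar cycloaddition of a nitrile imine to an alkene.

Now compare the two sides of the arrow, atom by atom. The product as drawn holds a five-membered ring. Two bonds form: C5-C8 and N2-C9. C8-C9 drops to a single bond. C5-N7 is drawn triple on the left and double on the right, and N2-N7 is drawn single on both sides. So the ring runs C5, N7, N2, C9, C8 and back to C5. The acetyl group stays on C5, the methyl group stays on N2, and C8 keeps its methyl and hydroxymethyl groups as a ring carbon.

The rest comes from the calculation, and two conventions come in here. Energies are given in electronic energy at B3LYP-D3(BJ)/def2-SVP in the gas phase and a barrier is counted from the complex of the two partners, unless something else is named. Bond orders are Wiberg bond orders in the IAO basis. Along the path the bonds change in one stage.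

Where on that path does the transition state lie? The transition state lies at 31% of the stretch of the path in which the bonds change. How high is it? The calculation gives an 11.7 kcal/mol barrier in electronic energy above the complex of the two partners at B3LYP-D3(BJ)/def2-SVP in the gas phase. Beside it stands a 15.3 kcal/mol barrier in electronic energy above the complex of the two partners at ωB97M-V/def2-TZVP//B3LYP-D3(BJ)/def2-SVP in the gas phase.

The atoms to watch are C5 and C8, and N2 and C9: the point at 31% of the stretch of the path in which the bonds change has an electronic energy at B3LYP-D3(BJ)/def2-SVP in the gas phase of 11.7 kcal/mol above the complex of the two partners, with 2.43 Å for C5-C8 (bond order 0.22), 2.39 Å for N2-C9 (0.20).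

How far have C5-C8 and N2-C9 come in their change at the transition state? At the transition state the two forming bonds stand, on average, at 22% of their change in bond order; under 40% counts as early and over 60% as late, so it is early; the per cent of the stretch measures something else, the place on the way.

Then take C5-C8 and N2-C9 once more: the point at 96% of the stretch of the path in which the bonds change has an electronic energy at B3LYP-D3(BJ)/def2-SVP in the gas phase of 39.7 kcal/mol below the complex of the two partners, with 1.67 Å for C5-C8 (bond order 0.91), 1.66 Å for N2-C9 (0.89).

From the point at 96% of that stretch the energy has 22.6 kcal/mol yet to fall to the minimum at the product end of the path. The step shows a reaction energy that comes to -62.3 kcal/mol in electronic energy between the minima at the two ends of the path at B3LYP-D3(BJ)/def2-SVP in the gas phase.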